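Bonds to make and break in `CO/[CH:11]=[CH:5]/[CH:2]=[CH:9]\[CH:4]=[CH:7]/[CH3:8]>>CO[CH2:11]/[CH:5]=[CH:2]\[CH:9]=[CH:4]/[CH:7]=[CH2:8]`: H8-C11 forms, H8-C8 breaks.

The step drawn here, read from left to right, is a [1,7]-sigmatropic hydrogen shift.

Reading the drawing: the seven chain carbons run C8, C7, C4, C9, C2, C5, C11. C8 is the methyl end, and C11 is the other end, the carbon that carries the methoxy group. H8 is bonded to C8 on the left side and to C11 on the right. As drawn, C8-C7, C4-C9 and C2-C5 rise to double bonds; C7-C4, C9-C2 and C5-C11 drop to single bonds. C8 ends up as a methylene end, and C11 ends up with two hydrogens, the methoxy oxygen and C5.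

The saddle point and the minima on both sides were optimised at B3LYP-D3(BJ)/def2-SVP in the gas phase; every other level here is a single point on those geometries. Open questions for these notes: how high is the barrier at each level, how large is the reaction energy at each, and how far does each single-point barrier lie from the barrier at the optimisation level?

Convention for what comes: energies are given in electronic energy at B3LYP-D3(BJ)/def2-SVP in the gas phase and a barrier is counted from the reactant at its lowest located minimum, unless something else is named. Start with the optimisation level itself, which has a 27.9 kcal/mol barrier above the reactant at its lowest located minimum, in electronic energy at B3LYP-D3(BJ)/def2-SVP in the gas phase. Then the single points, taken by name and by basis set. The first of them gives a 31.4 kcal/mol barrier above the reactant at its lowest located minimum, in electronic energy at M06-2X/6-311+G(d,p)//B3LYP-D3(BJ)/def2-SVP in the gas phase. Keeping that name and changing the basis set brings a 32.5 kcal/mol barrier above the reactant at its lowest located minimum, in electronic energy at M06-2X/def2-TZVP//B3LYP-D3(BJ)/def2-SVP in the gas phase. The next name starts with a 30.7 kcal/mol barrier above the reactant at its lowest located minimum, in electronic energy at ωB97X-D/6-311+G(d,p)//B3LYP-D3(BJ)/def2-SVP in the gas phase. Its second basis set comes to a 31.6 kcal/mol barrier above the reactant at its lowest located minimum, in electronic energy at ωB97X-D/def2-TZVP//B3LYP-D3(BJ)/def2-SVP in the gas phase.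

Now the reaction energies, in the same order. The optimisation level has a reaction energy of 9.4 kcal/mol between the reactant and the product, each at its lowest located minimum, in electronic energy at B3LYP-D3(BJ)/def2-SVP in the gas phase. The first single point gives a reaction energy of 8.4 kcal/mol between the reactant and the product, each at its lowest located minimum, in electronic energy at M06-2X/6-311+G(d,p)//B3LYP-D3(BJ)/def2-SVP in the gas phase. The second comes to a reaction energy of 9.1 kcal/mol between the reactant and the product, each at its lowest located minimum, in electronic energy at M06-2X/def2-TZVP//B3LYP-D3(BJ)/def2-SVP in the gas phase. The third has a reaction energy of 8.8 kcal/mol between the reactant and the product, each at its lowest located minimum, in electronic energy at ωB97X-D/6-311+G(d,p)//B3LYP-D3(BJ)/def2-SVP in the gas phase. The fourth brings a reaction energy of 9.6 kcal/mol between the reactant and the product, each at its lowest located minimum, in electronic energy at ωB97X-D/def2-TZVP//B3LYP-D3(BJ)/def2-SVP in the gas phase.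

Last question: the shifts in the barrier against the optimisation level, level by level. Beginning with the first single point, going from B3LYP-D3(BJ)/def2-SVP to M06-2X/6-311+G(d,p)//B3LYP-D3(BJ)/def2-SVP, in electronic energy in the gas phase, raises the barrier, counted from the reactant at its lowest located minimum, by 3.5 kcal/mol. For the second, going from B3LYP-D3(BJ)/def2-SVP to M06-2X/def2-TZVP//B3LYP-D3(BJ)/def2-SVP, in electronic energy in the gas phase, raises the barrier, counted from the reactant at its lowest located minimum, by 4.6 kcal/mol. On to the next name, going from B3LYP-D3(BJ)/def2-SVP to ωB97X-D/6-311+G(d,p)//B3LYP-D3(BJ)/def2-SVP, in electronic energy in the gas phase, raises the barrier, counted from the reactant at its lowest located minimum, by 2.8 kcal/mol. And with its second basis set, going from B3LYP-D3(BJ)/def2-SVP to ωB97X-D/def2-TZVP//B3LYP-D3(BJ)/def2-SVP, in electronic energy in the gas phase, raises the barrier, counted from the reactant at its lowest located minimum, by 3.7 kcal/mol.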